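`C=C1O[C:3]1([OH:8])[CH:4]=[CH2:6]`

The ring in which the bonds change at the saddle point has four atoms, C3, C4, C6 and O8, and it belongs to the reaction `C=C1O[C:3]1([OH:8])[CH:4]=[CH2:6]>>C=C1O/[C:3]1=[CH:4]/[CH2:6][OH:8]`. The class of this step gathers steps that start from one molecule, drawn from two public data sets and recomputed at one level, in each of which, as here, a carbon-oxygen bond forms, a carbon-oxygen bond breaks, a carbon-carbon single bond becomes a double bond and a carbon-carbon double bond becomes a single bond. In the steps of one class the same bonds change and the same ones share an atom; the members have at most 10 non-hydrogen atoms.

What is the reactant? It is a neutral molecule built on a three-membered ring of one oxygen and two carbons. One ring carbon carries a methylene group outside the ring, joined by a double bond. The other ring carbon is C3, which has no hydrogen: besides its two ring bonds it bears a hydroxyl group, whose oxygen is O8, and a vinyl group. In that vinyl group C4 is the inner carbon, with one hydrogen, and C6 is the terminal carbon, with two hydrogens.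

Which bonds change? O8 changes its carbon partner: C3-O8 breaks and C6-O8 forms. Between the carbons, C6-C4 drops to a single bond and C3-C4 rises to a double bond.

What is new in the product? C3 now has a double bond to C4 outside the ring, and the ring oxygen is its one remaining oxygen. C6 is a saturated carbon that bears the hydroxyl group beside its two hydrogens.

In this class one molecule passes through the saddle point; its barriers here are measured from the minimum at the reactant end of the path, at B3LYP-D3(BJ)/def2-SVP, gas phase, on that level's own geometries and harmonic frequencies. Vibrations keep half a quantum each even at absolute zero: the zero-point energy; its change on the way to the saddle point goes into the barrier. The electronic barrier of this step, 82.7 kcal/mol, becomes 80.0 kcal/mol with zero-point energy: the correction amounts to -2.7 kcal/mol. -2.5 kcal/mol is the median correction over 284 of the class's steps, and -3.2 kcal/mol to -1.6 kcal/mol holds four in five of them; the step told here lies inside that range. To estimate a further step of this class, take 2.5 kcal/mol off its electronic barrier and expect to be within 0.9 kcal/mol, as for at least four in five counted steps. What the median correction gives here, 80.2 kcal/mol, misses the computed 80.0 kcal/mol by 0.2 kcal/mol: inside the margin.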